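How large is the computed barrier of the step `C[C:8](=O)[OH:6].CC1C[CH:3]1C>>CC1C[C:3]1(C)[C:8](C)=O.[OH2:6]` in two kinds of calculation, and where does the difference between them stand among steps of its class? In acetic acid the carbonyl carbon C8 bears a methyl group, the carbonyl oxygen and the hydroxyl oxygen O6; in the dimethylcyclopropane the ring carbon C3 bears a methyl group and H3, and its ring neighbours are a methylene carbon and the ring carbon with the other methyl group. A carbon-carbon bond forms, a hydrogen-oxygen bond forms, a carbon-hydrogen bond breaks and a carbon-oxygen bond breaks: this pattern the step shares with the other members of its class, steps that start from two molecules, all from a public data set, all recomputed alike. Of a structure only the changing bonds, and which of them have an atom in common, decide on membership; 10 non-hydrogen atoms is the largest member's size. Each molecule gives up one atom or group at its reacting centre: the acid its hydroxyl group, the hydrocarbon its hydrogen H3. C3-H3 breaks and C8-O6 breaks. C3-C8 forms between the ring carbon and the carbonyl carbon, and H3-O6 forms on the hydroxyl oxygen. At the saddle point C3, C8, O6 and H3 make up a ring of four atoms, and each of the four changing bonds is one side of it. New in the ketone is a quaternary ring carbon: C3 now bears the acetyl group where H3 stood. O6 departs with H3 as water. Electronic energies in the gas phase, barriers from the separated molecules; both levels on geometries from B3LYP-D3(BJ)/def2-SVP. This step's barrier is 74.9 kcal/mol at M06-2X/def2-TZVP and 74.7 kcal/mol at ωB97M-V/def2-TZVP: it moves by -0.2 kcal/mol. Of its class 72 steps are computed alike: for them that move has a median of -0.8 kcal/mol, and eight of ten lie between -1.4 kcal/mol and -0.3 kcal/mol: this step lies over the upper end of that span. For a next step computed alike expect the barrier at ωB97M-V/def2-TZVP within 0.6 kcal/mol of its barrier at M06-2X/def2-TZVP plus the class's median: eight of ten or more of the counted steps lay inside. This step's own barriers, 74.9 kcal/mol at M06-2X/def2-TZVP and 74.7 kcal/mol at ωB97M-V/def2-TZVP, differ by 0.2 kcal/mol; with the median added the sum reads 74.1 kcal/mol and misses by 0.6 kcal/mol: within the allowance; here the barrier at M06-2X/def2-TZVP taken as it is lies nearer than the sum; that allowance is the span's longer side from the median: a step can lie beyond the end nearer the median and within the allowance. This step is itself among the 72 steps counted.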